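`COC(=O)[CH:1]=[N+:4]=[N-:6].CC[C:8]#[C:9]C`

The diazo carbon C1 of `COC(=O)[CH:1]=[N+:4]=[N-:6]` carries a hydrogen and an ester group and is bonded to N4, the central nitrogen, which in turn is bonded to the terminal nitrogen N6. In `C[C:9]#[C:8]CC`, the triple bond C8-C9 has an ethyl group on C8 and a methyl group on C9. The step as drawn is `COC(=O)[CH:1]=[N+:4]=[N-:6].CC[C:8]#[C:9]C>>CC[C:8]1=[C:9](C)[N:6]=[N:4][C@H:1]1C(=O)OC`. The step drawn here, read from left to right, is a 1,3-dipolar cycloaddition of a diazo compound to an alkyne. C1-C8 and N6-C9 are the new bonds, so a ring of five atoms closes in `CC[C:8]1=[C:9](C)[N:6]=[N:4][C@H:1]1C(=O)OC`. In that ring, C1-N4 drops to a single bond, and C8-C9 is drawn as a double bond.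

How high is the saddle point of this step? And which number deserves the name of the barrier, when one saddle point can be counted in several kinds of energy and from more than one starting point?

Here the level is ωB97M-V/def2-TZVP//B3LYP-D3(BJ)/def2-SVP in the gas phase, energies are told in electronic energy and a barrier is measured from the separated molecules, save where something else is named. The calculation finds a 21.3 kcal/mol barrier in electronic energy above the separated molecules at ωB97M-V/def2-TZVP//B3LYP-D3(BJ)/def2-SVP in the gas phase. Zero-point energy is the vibrational energy that a molecule retains at absolute zero. With this term included, the step has a 22.3 kcal/mol barrier in electronic energy with zero-point energy above the separated molecules at ωB97M-V/def2-TZVP//B3LYP-D3(BJ)/def2-SVP in the gas phase. Enthalpy comes next, with a 21.7 kcal/mol barrier in enthalpy above the separated molecules at ωB97M-V/def2-TZVP//B3LYP-D3(BJ)/def2-SVP in the gas phase. The passage to free energy is a separate matter. Going from electronic energy to free energy (harmonic, 1 atm) at B3LYP-D3(BJ)/def2-SVP in the gas phase raises the barrier, counted from the separated molecules, by 15.4 kcal/mol. The corresponding entry for the step is a 36.7 kcal/mol barrier in free energy (harmonic, 1 atm) above the separated molecules at ωB97M-V/def2-TZVP//B3LYP-D3(BJ)/def2-SVP in the gas phase. The treatment of the low modes after Grimme brings a 36.5 kcal/mol barrier in free energy (low modes after Grimme, 1 atm) above the separated molecules at ωB97M-V/def2-TZVP//B3LYP-D3(BJ)/def2-SVP in the gas phase. The other standard state appears in two entries. The harmonic treatment has a 34.8 kcal/mol barrier in free energy (harmonic, 1 M) above the separated molecules at ωB97M-V/def2-TZVP//B3LYP-D3(BJ)/def2-SVP in the gas phase. The Grimme treatment has a 34.6 kcal/mol barrier in free energy (low modes after Grimme, 1 M) above the separated molecules at ωB97M-V/def2-TZVP//B3LYP-D3(BJ)/def2-SVP in the gas phase.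

Each of these values starts from the separated molecules. The two partners also form a complex, and the count can begin there, at the minimum on the reactant end of the path. From that complex, the saddle point lies at a 27.2 kcal/mol barrier in electronic energy above the complex of the two partners at ωB97M-V/def2-TZVP//B3LYP-D3(BJ)/def2-SVP in the gas phase. The Grimme treatment of the same climb has a 28.3 kcal/mol barrier in free energy (low modes after Grimme, 1 atm) above the complex of the two partners at ωB97M-V/def2-TZVP//B3LYP-D3(BJ)/def2-SVP in the gas phase. How far apart do the two starting points lie? Counted from the complex of the two partners the barrier in electronic energy at B3LYP-D3(BJ)/def2-SVP in the gas phase is 8.5 kcal/mol higher than counted from the separated molecules. One caution: in a basis of this size each partner borrows the other's basis functions once the two are close, which lowers the complex and the transition state by a few kcal/mol against the separated molecules (basis-set superposition).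

Where does the step lead? The step has a -40.0 kcal/mol reaction energy in electronic energy between the minima at the two ends of the path at ωB97M-V/def2-TZVP//B3LYP-D3(BJ)/def2-SVP in the gas phase. The geometry method has a -34.4 kcal/mol reaction energy in electronic energy between the minima at the two ends of the path at B3LYP-D3(BJ)/def2-SVP in the gas phase.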